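Fluoro member: `C[C:1]1=[C:5](F)[CH2:2][N:7]=[N:4][CH2:8]1>>C[C:1]([C:5](F)=[CH2:2])=[CH2:8].[N:7]#[N:4]`. Isobutyl member: `CC(C)C[C:5]1=[C:1](C)[CH2:8][N:4]=[N:7][CH2:2]1>>CC(C)C[C:5]([C:1](C)=[CH2:8])=[CH2:2].[N:7]#[N:4]`.

As drawn, from left to right, either reaction is a retro-Diels-Alder loss of dinitrogen from a 3,6-dihydropyridazine to a diene.

One change separates the two: the group on C5 is a fluorine atom in the fluoro member and an isobutyl group in the isobutyl member. Everything else in the drawings is shared, and the labels run alike in both, so I can go through the atoms once. Each reactant is a six-membered ring with two neighbouring nitrogens. Going round it: C1, C5, C2, N7, N4, C8, then back to C1. C1 and C5 carry the carbon-carbon double bond, N4 and N7 the nitrogen-nitrogen double bond, and C2 and C8 are the methylene carbons between them; C1 has a methyl group. Two bonds break, C2-N7 and C8-N4, and nothing new joins atoms that started apart. In the remaining carbon chain, C5-C1 drops to a single bond, while C2-C5 and C1-C8 each rise to a double bond. N4-N7 ends as a triple bond. Position of the varied group: it sits on C5, directly bonded to C2, one end of a breaking bond, and C5 is itself an end of two bonds that change order. The products are dinitrogen and an open-chain diene running C8, C1, C5, C2.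

The geometries come from the gas phase for both media; both members' barriers are counted from the reactant at its lowest located minimum; the numbers compared are electronic energies at B3LYP-D3(BJ)/def2-SVP; no lower barrier is named where the two lie within 1.0 kcal/mol. The fluoro member comes to a barrier of 10.7 kcal/mol in the gas phase, the isobutyl member to one of 12.8 kcal/mol; the gap is 2.1 kcal/mol, and the lower barrier is the fluoro member's. The fluoro member's barrier stands at 11.7 kcal/mol and the isobutyl member's at 14.0 kcal/mol in a conductor-like polarizable continuum model of toluene: the fluoro member has the lower barrier, by 2.3 kcal/mol. With the change of medium the fluoro member's barrier moves by +1.0 kcal/mol and the isobutyl member's by +1.2 kcal/mol; the isobutyl member's barrier less the fluoro member's makes a gap of +2.1 kcal/mol before the change and of +2.3 kcal/mol after, a move of 0.2 kcal/mol. Taking the counted pairs of the class together, 315 pairs of 253 reactions, a barrier's move has a median size of 1.1 kcal/mol, a gap's move one of 0.2 kcal/mol, and eight of ten gaps move by no more than 0.4 kcal/mol; among the 144 pairs with a called gap in the gas phase the order is the same in the conductor-like model of toluene for 127, the other way round for none and too close to call for 17; this pair is among those counted. Turning to a further pair of the class, the gap in the conductor-like model of toluene is estimated as the gap in the gas phase, plus or minus 0.4 kcal/mol in eight cases of ten; against a gap's 0.2 kcal/mol, a barrier's own median move is 1.1 kcal/mol: twice as much or more; these numbers leave aside how near the continuum model comes to the truth. Here the gap moves by 0.2 kcal/mol, which is within the allowance of 0.4 kcal/mol; the pair's order holds: the fluoro member has the lower barrier in the gas phase and in the conductor-like model of toluene.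

How often such an estimate holds was counted on some computed cases of the class; for further cases it may hold less often.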